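The alkyne `[CH:8]#[C:6]C(C)(C)c1ccc(Cl)cc1` ends in C8, which bears one hydrogen, and its other alkyne carbon, C6, is joined to a quaternary carbon that holds two methyl groups and a para-chlorophenyl ring. The boron compound `C[B:5](Cl)[Cl:4]` has B5 bound to one methyl group and two chlorine atoms, of which Cl4 is the one that changes its place; the other chlorine and the methyl group remain on B5 in the drawing. The step is drawn as `CC(C)(c1ccc(Cl)cc1)[C:6]#[CH:8].C[B:5](Cl)[Cl:4]>>CC(C)(c1ccc(Cl)cc1)/[C:6](=[CH:8]/[Cl:4])[B:5](C)Cl`. As drawn, from left to right, this step is a haloboration of an alkyne, boron and the halogen adding to one side over four centres. On the right-hand side, B5 sits on C6, next to the quaternary carbon, and Cl4 sits on C8, beside its hydrogen. The new bonds are thus C6-B5 and C8-Cl4, and B5-Cl4 breaks. The link between C6 and C8 is drawn triple on the left and double on the right. Four atoms carry the change: C6, C8, B5 and Cl4.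

For what comes next, unless something else is named, an energy here is an electronic energy at B3LYP-D3(BJ)/def2-SVP in the gas phase and a barrier is counted from the complex of the two partners. By bond order is meant the Wiberg bond order in the IAO basis, by charge the IAO charge. The atoms to watch on the path are the pair C6 and B5, the pair C8 and Cl4, and the pair B5 and Cl4. 25% of the way along the stretch of the path in which the bonds change, the electronic energy at B3LYP-D3(BJ)/def2-SVP in the gas phase lies 20.0 kcal/mol above the complex of the two partners; C6-B5 measures 2.04 Å (bond order 0.32), C8-Cl4 measures 2.65 Å (0.03), B5-Cl4 measures 1.86 Å (0.95). Where does the transition state lie? 41% of the stretch of the path in which the bonds change lies before the transition state. Judged by how far the bond changes have come at the transition state, 40% on average (under 40% early, over 60% late), the transition state is central; the per cent of the stretch says where it lies on the way, which is another measure. The calculation assigns this saddle point a barrier that comes to 23.6 kcal/mol in electronic energy above the complex of the two partners at B3LYP-D3(BJ)/def2-SVP in the gas phase. Beside it stands a barrier that comes to 25.2 kcal/mol in electronic energy above the complex of the two partners at ωB97M-V/def2-TZVP//B3LYP-D3(BJ)/def2-SVP in the gas phase. The path runs in one stage.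

Which of the two new bonds has come further at the transition state? At the transition state, C8-Cl4 is less advanced than C6-B5. And the bond that breaks, B5-Cl4, at that same point? At the transition state, B5-Cl4 is less advanced than C6-B5. Do the bonds change together or one after the other? Along the path C8-Cl4 lags behind C6-B5. C6-B5 reaches half of its change at 35% of the stretch of the path in which the bonds change, and C8-Cl4 reaches half of its change at 53% of that stretch. How do the two bonds at Cl4, C8-Cl4 and B5-Cl4, run against each other? Along the path C8-Cl4 and B5-Cl4 change together.

The three atoms C8, Cl4 and B5 are the ones to look at next. 75% of the way along the stretch of the path in which the bonds change, the electronic energy at B3LYP-D3(BJ)/def2-SVP in the gas phase lies 5.6 kcal/mol above the complex of the two partners; C6-B5 measures 1.58 Å (bond order 0.91), C8-Cl4 measures 1.88 Å (0.91), B5-Cl4 measures 2.34 Å (0.31). At 75% of that stretch the path is not yet at its end: the energy there lies 14.8 kcal/mol above the minimum at the product end of the path. The calculation finds a -9.2 kcal/mol reaction energy in electronic energy between the minima at the two ends of the path at B3LYP-D3(BJ)/def2-SVP in the gas phase.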